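The bonds that have to change in `CC[n:6]1[n:7][n:5][c:2](C)[n:1]1>>CC[N-:6][N+:1]#[C:2]C.[N:7]#[N:5]` are four: C2-N5 and N6-N7 break, while C2-N1 and N7-N5 stay in place and end as triple bonds. As drawn, from left to right, this step is a loss of dinitrogen from a 2,5-disubstituted tetrazole to a nitrile imine. The reactant, `CC[n:6]1[n:7][n:5][c:2](C)[n:1]1`, is a single neutral molecule built on a five-membered ring of one carbon and four nitrogen atoms. Read round the ring, the atoms run C2, N1, N6, N7, N5 and back to C2. Two of them carry substituents: a methyl group stands on C2 and an ethyl group on N6. N1, N7 and N5 bear no group at all, and each of these three is bonded to its two ring neighbours alone. No formal charge is drawn on any ring atom. The two bonds that break flank the pair N7 and N5, so the ring is cut into a two-atom fragment and a three-atom fragment. Every bond that changes lies in the ring; the methyl and ethyl groups stay attached to the atoms that carry them, no hydrogen moves, and no two atoms that are apart in the reactant become bonded. One molecule gives two, and neither holds a ring. One is dinitrogen, `N#N`. The other is the open chain `C[C:2]#[N+:1][N-:6]CC`, in which N1 stands between C2 and N6 and bears a formal positive charge, while N6 now has a formal negative charge and two neighbours, N1 and its ethyl group; C2 has N1 and its methyl group as its two neighbours. Geometries from B3LYP-D3(BJ)/def2-SVP; on them electronic energies in the gas phase, barriers from the minimum at the reactant end of the path. +1.0 kcal/mol: by so much this step's barrier moves from M06-2X/def2-TZVP, 50.7 kcal/mol, to ωB97M-V/def2-TZVP, 51.7 kcal/mol. The class's own record, 40 steps computed alike: a median move of +1.3 kcal/mol, eight of ten from +0.4 kcal/mol to +1.5 kcal/mol: this step lies inside that span. Add the class's median to a barrier at M06-2X/def2-TZVP: in eight of ten or more of these steps the sum lay within 0.9 kcal/mol of the barrier at ωB97M-V/def2-TZVP; on a next step of the class allow for as much. On this step itself 50.7 kcal/mol with the median added gives 52.0 kcal/mol, 0.3 kcal/mol from the 51.7 kcal/mol at ωB97M-V/def2-TZVP: within that allowance.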